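Question: for the rearrangement `C=[C:6]([C:7](N)=[O:9])[C:3](=C)N>>C=[C:6]=[C:7](N)[O:9][C:3](=C)N`, describe how the bonds change along the reaction path, where the transition state lies, and how high the barrier is.

Answer. Start from the reactant `C=[C:6]([C:7](N)=[O:9])[C:3](=C)N`. C6 is an alkene carbon that bears a terminal methylene group and two further carbon substituents. One of them is C7, the carbon of a primary amide, which carries an amino group and is doubly bonded to O9. The other is C3, itself an alkene carbon with an amino group and a methylene end of its own. In the product `C=[C:6]=[C:7](N)[O:9][C:3](=C)N`, C3 keeps its amino group and its methylene end but is attached to O9, and C6 sits in the middle of two cumulated double bonds.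

The bonds that change can be read from these two drawings. C6-C3 breaks. C3-O9 forms. C7-O9 drops to a single bond. C7-C6 rises to a double bond. The atoms C3, C6, C7 and O9 are linked one to the next, so the reacting atoms close a ring of four atoms at the transition state, and the aminovinyl group on C3 is handed from carbon to oxygen.

What remains open? Do the bonds change in one stage or in several? Where on the path does the transition state lie, and which of the two bonds to C3 has come further there? How high is the barrier?

Two conventions are needed: the bond orders are of Wiberg's kind, in the IAO basis, and unless something else is named, an energy here is an electronic energy at B3LYP-D3(BJ)/def2-SVP in the gas phase, and a barrier is counted from the minimum at the reactant end of the path.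

Look at C3 near the reactant end and ask how it stands to its old partner C6 and its new partner O9: at 2% of the stretch of the path in which the bonds change the electronic energy at B3LYP-D3(BJ)/def2-SVP in the gas phase is 33.9 kcal/mol above the minimum at the reactant end of the path, with C3-O9 at 2.35 Å (bond order 0.01), C6-C3 at 1.63 Å (0.95).

On the shape of the path, the calculation gives that along the path the bonds change in one stage. For the carbon-carbon bond it gives that C6-C3 reaches half of its change at 46% of the stretch of the path in which the bonds change, and for the carbon-oxygen bond that C3-O9 reaches half of its change at 59% of that stretch.

Where is the top? According to the calculation, the transition state lies at 55% of that stretch, and judged by how far the bond changes have come, the transition state is central. As for the two bonds to C3, at the transition state, C3-O9 is less advanced than C6-C3.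

Beyond the top, the thing to look at is again C3 and its two partners: at 74% of the stretch of the path in which the bonds change the electronic energy at B3LYP-D3(BJ)/def2-SVP in the gas phase is 79.5 kcal/mol above the minimum at the reactant end of the path, with C3-O9 at 1.61 Å (bond order 0.71), C6-C3 at 2.29 Å (0.13).

How high is the climb? The calculation gives an 88.4 kcal/mol barrier in electronic energy above the minimum at the reactant end of the path at B3LYP-D3(BJ)/def2-SVP in the gas phase, and on the same geometries it gives a 90.8 kcal/mol barrier in electronic energy above the minimum at the reactant end of the path at ωB97M-V/def2-TZVP//B3LYP-D3(BJ)/def2-SVP in the gas phase.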